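Which bonds have to be made and broken in `C[C:7](=[CH2:3])[C:2](F)=[CH2:8].COC[CH:1]=[O:6]>>COC[C@@H:1]1[CH2:3][C:7](C)=[C:2](F)[CH2:8][O:6]1`, and what barrier does the calculation give for this step?

The step drawn here, read from left to right, is a hetero-Diels-Alder reaction of a diene with a heterodienophile.

C3-C1 and C8-O6 have to be made: these are the two new bonds. No bond has to be broken outright: C3-C7, C2-C8 and C1-O6 each drop to a single bond, and C7-C2 rises to a double bond.

The diene is `[CH2:3]=[C:7](C)[C:2](=[CH2:8])F`. Its chain of four carbons runs C3, C7, C2, C8, with the double bonds C3-C7 and C2-C8 joined through the single bond C7-C2. C3 and C8 are the two methylene ends, and they carry no substituent; these are the carbons that take up the new bonds. The inner atom C7 carries the methyl group, and the inner atom C2 carries the fluorine. The heterodienophile is `COC[CH:1]=[O:6]`, methoxyacetaldehyde. Its reacting unit is the aldehyde group with the double bond C1-O6. C1 bears the aldehyde hydrogen and a methoxymethyl group, and O6 bears no other atom. C3 joins the aldehyde carbon C1, and C8 joins the oxygen O6.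

At the saddle point the reacting atoms form a ring of six atoms, and the transition state is exo.

The product `COC[C@@H:1]1[CH2:3][C:7](C)=[C:2](F)[CH2:8][O:6]1` is a dihydropyran, a ring of six atoms with O6 as its one ring oxygen. C1 is now a stereocentre, bearing its hydrogen and the methoxymethyl group between C3 and O6, and the new double bond C7-C2 carries the methyl group and the fluorine.

Both barriers are electronic energies in the gas phase, counted from the separated molecules, on geometries from B3LYP-D3(BJ)/def2-SVP.

At M06-2X/def2-TZVP this step's barrier is 26.6 kcal/mol, at ωB97M-V/def2-TZVP 26.1 kcal/mol: a move by -0.5 kcal/mol.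

The class's own record, 638 steps computed alike: a median move of -0.2 kcal/mol, eight of ten from -1.2 kcal/mol to +0.8 kcal/mol: this step lies inside that span.

The class's median move, -0.2 kcal/mol, is small: what counts on a next step of this class computed alike is the allowance: the barrier at M06-2X/def2-TZVP with the median added came within 1.0 kcal/mol of the barrier at ωB97M-V/def2-TZVP in eight of ten or more of these steps.

On this step itself 26.6 kcal/mol with the median added gives 26.4 kcal/mol, 0.3 kcal/mol from the 26.1 kcal/mol at ωB97M-V/def2-TZVP: within that allowance.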